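`C[Se@:3](=[O:4])[C:5](C)(C)[CH2:1]C(F)(F)F`

Selenium, labelled Se3, carries a methyl group, the oxygen O4 and the carbon C5. O4 is drawn with a double bond to Se3 and has no other neighbour. C5 holds two methyl groups besides Se3 and C1. Next to it, C1 bears a trifluoromethyl group and two hydrogens, one of which is named H1. The reacting atoms form a chain: H1 on C1, C1 on C5, C5 on Se3, Se3 on O4. The methyl group on Se3 and the two on C5 take no part in the bonds that change.

The reaction as drawn is `C[Se@:3](=[O:4])[C:5](C)(C)[CH2:1]C(F)(F)F>>C[Se:3][OH:4].C[C:5](C)=[CH:1]C(F)(F)F`. As drawn, from left to right, this step is a selenoxide syn elimination.

On the right stand two molecules. One holds Se3 with its methyl group, O4 and H1; the other holds C1 and C5, with the two methyl groups on C5 and the trifluoromethyl group on C1. H1 passes from C1 to O4. H1-O4 forms, while H1-C1 and C5-Se3 break. C1-C5 rises to a double bond, and Se3-O4 drops to a single bond.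

The path itself comes next, and two conventions go with it: energies are given in electronic energy at B3LYP-D3(BJ)/def2-SVP in the gas phase and a barrier is counted from the minimum at the reactant end of the path, unless something else is named. Further, the charges are IAO charges and the bond orders are of Wiberg's kind, in the IAO basis. The bonds to look at along it are H1-O4, H1-C1 and C5-Se3: at 24% of the stretch of the path in which the bonds change, the electronic energy at B3LYP-D3(BJ)/def2-SVP in the gas phase is 10.8 kcal/mol above the minimum at the reactant end of the path, with H1-O4 at 1.68 Å (bond order 0.13), H1-C1 at 1.13 Å (0.78), C5-Se3 at 2.37 Å (0.64).

Where on the path does the transition state lie? The transition state comes at 41% of the stretch of the path in which the bonds change. Judged by how far the bond changes have come at the transition state, 45% on average (under 40% early, over 60% late), the transition state is central; the per cent of the stretch says where it lies on the way, which is another measure.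

How high is the barrier on the way there? The calculation finds a barrier that comes to 15.8 kcal/mol in electronic energy above the minimum at the reactant end of the path at B3LYP-D3(BJ)/def2-SVP in the gas phase. Beside it stands a barrier that comes to 23.2 kcal/mol in electronic energy above the minimum at the reactant end of the path at ωB97M-V/def2-TZVP//B3LYP-D3(BJ)/def2-SVP in the gas phase.

Two of the changing bonds share H1. Do H1-O4 and H1-C1 change together, or one after the other? Along the path H1-O4 and H1-C1 change together. H1-O4 and H1-C1 are about equally far along at the transition state.

And where along the stretch does C5-Se3 pass the middle of its own change? C5-Se3 has made half of its change by 43% of the stretch of the path in which the bonds change.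

Beyond the transition state, H1-O4 and C5-Se3 are again the bonds to look at: at 50% of the stretch of the path in which the bonds change, the electronic energy at B3LYP-D3(BJ)/def2-SVP in the gas phase is 10.7 kcal/mol above the minimum at the reactant end of the path, with H1-O4 at 1.02 Å (bond order 0.69), H1-C1 at 1.65 Å (0.17), C5-Se3 at 2.56 Å (0.27). From the point at 50% of that stretch the energy has 16.2 kcal/mol yet to fall to the minimum at the product end of the path. The step as a whole has a reaction energy that comes to -5.5 kcal/mol in electronic energy between the minima at the two ends of the path at B3LYP-D3(BJ)/def2-SVP in the gas phase.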